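What does the arrangement of oxygen, carbon and bromine look like at the saddle point of this step, and how high does it stand? Let us write the reaction on the board: `N([C@H]1c2[c:2]([O-:8])nsc2CCC1)C.c1cc(ccc1[CH2:9][Br:3])F>>c1cc(F)ccc1[CH2:9][O:8][c:2]1c2c(CCC[C@H]2NC)sn1.[Br-:3]`.

What happens here is a displacement of halide from an alkyl halide by an aryloxide.

We read the left side first. In the substrate, a six-membered ring shares an edge with a five-membered ring in which sulfur and nitrogen are bonded to each other. C2 belongs to the five-membered ring and is bonded to that nitrogen. It carries O8, which bears the formal negative charge. A methylamino group sits on the six-membered ring. The fluorobenzyl bromide offers C9, a methylene carbon bonded to Br3 and to a benzene ring, and the fluorine stands on the ring position opposite C9. On the right side, O8 is bonded to C9, and bromide stands alone with the negative charge. So one bond forms, O8-C9, and one breaks, C9-Br3.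

What do we measure these two bonds against? The two sides of the step give us our yardsticks: C9-Br3 at 1.99 Å at the reactant end and O8-C9 at 1.44 Å at the path's end. Now the saddle point: what are the two distances there? The optimised structure has 2.08 Å for O8-C9 and 2.46 Å for C9-Br3 in the transition structure. And how do the three atoms line up around C9? The same structure shows O8-C9-Br3 at 167° in the transition state.

Distances are one measure of a bond, and bond orders are another. We define ours here: bond orders (Wiberg) and charges are those of GFN2-xTB. What are the values for the two bonds in play? The computation shows a bond order of 0.28 for O8-C9 at the transition state and a bond order of 0.48 for C9-Br3. O8 has a second bond, to C2, drawn single on both sides. What does that bond show? Its value is a bond order of 1.31 for C2-O8.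

Which partner gives electrons? The substrate has given up charge at the transition state, and the fluorobenzyl bromide has taken up charge at the saddle point.

That leaves the height of this arrangement, and we need our terms on the board for it.

A neural network potential named OrbMol v2 provided energies and coordinates.

A word on the energies: the zero is the complex of both partners, in gas-phase free energy (low modes after Grimme, at 298 K and 1 atm), except where stated. For this step we have an 11.8 kcal/mol barrier. The path was traced from one initial conformer. The potential stands in for ωB97M-V/def2-TZVPD.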